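`COC(=O)[CH:8]=[N+:9]=[N-:5].O=[N+]([O-])[C:2]1=[CH:7]CCC1`

Look at the ring of five reacting atoms at the saddle point, C8, N9, N5, C7 and C2, in this step: `COC(=O)[CH:8]=[N+:9]=[N-:5].O=[N+]([O-])[C:2]1=[CH:7]CCC1>>COC(=O)[C@H:8]1[N:9]=[N:5][C@@H:7]2CCC[C@:2]12[N+](=O)[O-]`. The step drawn here, read from left to right, is a 1,3-dipolar cycloaddition of a diazo compound to an alkene.

What can you read off the drawing? C8 carries the ester group and one hydrogen, and it is bonded to N9, which is bonded to the end nitrogen N5. In the other molecule, C2 and C7 belong to a ring of five carbons, and C2 bears the nitro group. Which bonds are new? Two bonds form, C8-C2 and N5-C7. C8-N9 drops to a single bond, and so does C2-C7.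

The saddle point and the minima on both sides were optimised at B3LYP-D3(BJ)/def2-SVP in the gas phase, and each other level here is a single point on those geometries. So what are the open questions? How high is the barrier at each level, and how far apart do the levels stand?

Unless something else is named, an energy here is an electronic energy at B3LYP-D3(BJ)/def2-SVP in the gas phase and a barrier is counted from the separated molecules. For the geometry's own level, the calculation finds an 11.6 kcal/mol barrier at B3LYP-D3(BJ)/def2-SVP in the gas phase, in electronic energy, above the separated molecules. Leave the dispersion term out and you get a 22.3 kcal/mol barrier at B3LYP/def2-SVP//B3LYP-D3(BJ)/def2-SVP in the gas phase, in electronic energy, above the separated molecules. Keep that term, change the basis set, and you have a 10.9 kcal/mol barrier at B3LYP-D3(BJ)/6-31G(d)//B3LYP-D3(BJ)/def2-SVP in the gas phase, in electronic energy, above the separated molecules.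

What about the two ends of the step? Take the levels in the same order. The geometry's own level gives a reaction energy of -27.2 kcal/mol at B3LYP-D3(BJ)/def2-SVP in the gas phase, in electronic energy, between the separate, relaxed molecules of the two sides. With the dispersion term left out, you read a reaction energy of -16.8 kcal/mol at B3LYP/def2-SVP//B3LYP-D3(BJ)/def2-SVP in the gas phase, in electronic energy, between the separate, relaxed molecules of the two sides. The other basis set brings a reaction energy of -29.0 kcal/mol at B3LYP-D3(BJ)/6-31G(d)//B3LYP-D3(BJ)/def2-SVP in the gas phase, in electronic energy, between the separate, relaxed molecules of the two sides.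

Now return to the barrier and ask how far apart those levels stand. Take the dispersion term to begin with: at B3LYP-D3(BJ)/def2-SVP, in electronic energy, the D3(BJ) dispersion term lowers the barrier, counted from the separated molecules, by 10.7 kcal/mol. And the basis set? Here, from B3LYP-D3(BJ)/def2-SVP to B3LYP-D3(BJ)/6-31G(d)//B3LYP-D3(BJ)/def2-SVP the barrier, counted from the separated molecules, moves by 0.7 kcal/mol: the two values count as about the same; both barriers are in electronic energy in the gas phase.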